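Let us put on the board what the forecaster could see, and what not. It saw the drawn reaction, `[H]/[N:6]=[C:4](\[NH2:5])[CH2:7][C:1](=C)C>>[NH:6]=[C:4]=[CH2:7].C=[C:1](C)[NH2:5]`, the list of bonds that change, and the method; it saw no number from the calculation. We read the same drawing. In the reactant `[H]/[N:6]=[C:4](\[NH2:5])[CH2:7][C:1](=C)C` the carbon C4 carries the amino nitrogen N5 and the imino nitrogen N6, and it is bonded to the methylene carbon C7. C7 in turn is bonded to C1, which also holds a methyl group and a terminal methylene group. On the product side we have two molecules, `[CH2:7]=[C:4]=[NH:6]` and `C=[C:1](C)[NH2:5]`. Between these pictures C1-N5 forms. C7-C1 breaks, and C4-N5 breaks. The atoms N5, C4, C7 and C1 close a ring of four at the saddle point.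

Now the forecaster's reasoning. The forecaster pictured a four-centre exchange that would be geometrically awkward. It reasoned that the nitrogen would have to reach across the small ring toward C1. The forecaster argued that this distortion should cost energy, and that partial loss of the old bonds should add to the cost. On the substituents, the forecaster thought the methyl group on C1 could help that carbon bear positive charge, so that the new bond might be somewhat advanced. It reasoned that N6 could take up electron density as N5 leaves. The forecaster judged that neither group would remove the cost of the small ring. It expected an uphill reaction, since it thought the two fragments should be less stabilised. From that the forecaster concluded that the transition state should be central, with the new bond substantially formed and C7-C1 stretched.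

We turn to the calculation, geometry first. The saddle point shows lengths of 1.60 Å for C1-N5 and 1.90 Å for C7-C1 and 1.54 Å for C4-N5 at the transition state. A word on definitions: by bond order is meant the Wiberg bond order in the IAO basis, by charge the IAO charge, at B3LYP-D3(BJ)/def2-SVP on the data set's geometries. For the ring bonds the calculation gives a bond order of 0.76 for C1-N5 at the transition state, a bond order of 0.57 for C7-C1 and a bond order of 0.82 for C4-N5. On how far each has come: C1-N5 has made 66% of its change in bond order, and C7-C1 has made 43% of its change in bond order. For the third bond, C4-N5 has made 30% of its change in bond order. As an average, the three forming and breaking bonds have made 46% of their change in bond order on average. The charges the calculation gives in the ring are 0.17 e on C1 and -0.42 e on C7.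

Now we need energies, and a convention for them: what follows is electronic energy at B3LYP-D3/TZVP in the gas phase wherever nothing else is named, with each barrier counted from the reactant as the data set optimised it on its own. The energies are the RGD1 data set's own, at B3LYP-D3/TZVP; the set assigned the saddle point to this reaction with a trained classifier and reports no path followed from it at a DFT level; bond orders and charges are ours, at B3LYP-D3(BJ)/def2-SVP on the data set's geometries. For the climb the calculation gives a barrier of 92.7 kcal/mol in electronic energy at B3LYP-D3/TZVP in the gas phase (above the reactant as the data set optimised it on its own). For the balance of the two sides it gives a reaction energy of 34.3 kcal/mol in electronic energy at B3LYP-D3/TZVP in the gas phase (between the molecules of the two sides, each as the data set optimised it on its own). For the back reaction it gives a 58.4 kcal/mol reverse barrier in electronic energy at B3LYP-D3/TZVP in the gas phase (above the separate products, each as the data set optimised it on its own).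

That leaves the verdicts, item by item. On the height: the blind forecast of 52.0 kcal/mol for the barrier in electronic energy at B3LYP-D3/TZVP in the gas phase (above the reactant as the data set optimised it on its own) came out 40.7 kcal/mol too low. On the forming bond: the blind forecast of 2.00 Å for C1-N5 at the transition state came out 0.40 Å too long. On the breaking carbon-carbon bond: the forecast of 2.15 Å for C7-C1 came out 0.25 Å too long. On the position of the saddle point: the blind forecast that the transition state would be central holds: the transition state is central.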